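Reading `C[C:9](=[O:2])[O:6][C@@H:7](c1cccc(C#N)c1)[CH3:1]>>C[C:9]([OH:2])=[O:6].N#Cc1cccc([CH:7]=[CH2:1])c1`, one bond has to be made, H1-O2, and two have to be broken, H1-C1 and C7-O6. As drawn, from left to right, this step is an ester pyrolysis (syn elimination of an acid from a carboxylic or carbonic ester). The starting material is `C[C:9](=[O:2])[O:6][C@H:7]([CH3:1])c1cccc(C#N)c1`, an acetate ester. Its alcohol part centres on C7, a secondary benzylic carbon that carries one hydrogen, the methyl carbon C1, the ester oxygen O6 and a benzene ring. That ring has a cyano group meta to C7. C7 is a stereocentre, and the drawing gives it one configuration. On the acid side, C9 is the carbonyl carbon: it carries a methyl group, the carbonyl oxygen O2 and the ester oxygen O6. The hydrogen that changes partners is H1, one of the three on C1. The atom that receives it is O2, the carbonyl oxygen, and O6 is the oxygen attached to C7. At the saddle point the reacting atoms H1, C1, C7, O6, C9 and O2 form a ring of six atoms. Two molecules come out of the step. One is acetic acid, `C[C:9](=[O:6])[OH:2]`, in which O2 now bears the former H1. In that acid C9-O2 drops to a single bond and O6-C9 rises to a double bond, which makes O6 the new carbonyl oxygen. The other is the styrene `[CH2:1]=[CH:7]c1cccc(C#N)c1`, where C1-C7 rises to a double bond. C7 now has three neighbours, and the cyano group stands meta to the new vinyl group. Counted from the reactant at its lowest located minimum: electronic energies, gas phase, geometries from B3LYP-D3(BJ)/def2-SVP throughout. -1.2 kcal/mol: by so much this step's barrier moves from B3LYP-D3(BJ)/def2-SVP, 44.6 kcal/mol, to B3LYP-D3(BJ)/def2-TZVP, 43.4 kcal/mol. Among the 95 steps of its class computed alike the median move is -1.0 kcal/mol; between -1.9 kcal/mol and 0.0 kcal/mol lie eight of ten: this step lies inside that span. A next step of this class computed alike: its barrier at B3LYP-D3(BJ)/def2-SVP plus the class's median, give or take 1.0 kcal/mol, is what to expect at B3LYP-D3(BJ)/def2-TZVP: it held in eight of ten or more of these steps. On this step itself 44.6 kcal/mol with the median added gives 43.6 kcal/mol, 0.2 kcal/mol from the 43.4 kcal/mol at B3LYP-D3(BJ)/def2-TZVP: within that allowance; taken as it is, the barrier at B3LYP-D3(BJ)/def2-SVP misses that at B3LYP-D3(BJ)/def2-TZVP by 1.2 kcal/mol; this step is one of the 95 steps counted. On the same geometries the more reliable ωB97M-V/def2-TZVP gives this step a barrier of 50.8 kcal/mol.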